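Here is my step, `CCC(=O)[N-:7][N+:8](C)=[CH2:3].FC(F)(F)OC[C:4]#[CH:1]>>CCC(=O)[N:7]1[N:8](C)[CH2:3][CH:1]=[C:4]1COC(F)(F)F`: which bonds have to change when these two molecules join into a ring?

Two bonds have to form. C3-C1 joins the methylene carbon of `[CH2:3]=[N+:8](C)[N-:7]C(=O)CC` to the terminal carbon of `[CH:1]#[C:4]COC(F)(F)F`, and N7-C4 joins the acylated nitrogen to the inner carbon of the triple bond. No bond breaks as drawn. C3-N8 drops to a single bond, and C1-C4, drawn triple on the left, stands as a double bond on the right. The step drawn here, read from left to right, is a 1,3-dipolar cycloaddition of an azomethine imine to an alkyne.

Now take the atoms one at a time. N7 bears the formal negative charge and carries the propanoyl group through its carbonyl carbon. N8 bears the formal positive charge and carries a methyl group as well as C3. C1 carries one hydrogen. C4 carries a methylene group that links through oxygen to the trifluoromethyl group. Each new bond ties one end of the chain C3, N8, N7 to one end of the pair C1, C4, so a ring closes. The product `CCC(=O)N1C(COC(F)(F)F)=CCN1C` holds a five-membered ring, and its two nitrogens carry no formal charge.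

The drawing tells us which atoms end up joined. For energies and distances along the way we turn to the calculation. Unless something else is named, an energy here is an electronic energy at B3LYP-D3(BJ)/def2-SVP in the gas phase and a barrier is counted from the complex of the two partners. By bond order is meant the Wiberg bond order in the IAO basis, by charge the IAO charge.

Take the atoms C3 and C1, and with them N7 and C4: at 25% of the stretch of the path in which the bonds change, the electronic energy at B3LYP-D3(BJ)/def2-SVP in the gas phase is 8.4 kcal/mol above the complex of the two partners, with C3-C1 at 2.33 Å (bond order 0.21), N7-C4 at 2.45 Å (0.15).

Where does the transition state lie? The transition state comes at 33% of the stretch of the path in which the bonds change. How far have the two forming bonds come there? Early or late is judged here by the bond orders: on average the two forming bonds have come 26% of their way at the transition state (early under 40%, late over 60%), which makes it early; the place on the way, in per cent of the stretch, is a second measure.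

How high does the transition state stand? The calculation gives a 9.2 kcal/mol barrier in electronic energy above the complex of the two partners at B3LYP-D3(BJ)/def2-SVP in the gas phase. Beside it stands a 12.9 kcal/mol barrier in electronic energy above the complex of the two partners at ωB97M-V/def2-TZVP//B3LYP-D3(BJ)/def2-SVP in the gas phase. The path has a single stage.

Now look again at C3 and C1, and at N7 and C4: at 98% of the stretch of the path in which the bonds change, the electronic energy at B3LYP-D3(BJ)/def2-SVP in the gas phase is 46.2 kcal/mol below the complex of the two partners, with C3-C1 at 1.53 Å (bond order 0.99), N7-C4 at 1.56 Å (0.97). The point at 98% of that stretch is not the path's end: its energy stands 12.1 kcal/mol above the minimum at the product end of the path. The step has a reaction energy that comes to -58.3 kcal/mol in electronic energy between the minima at the two ends of the path at B3LYP-D3(BJ)/def2-SVP in the gas phase.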